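The moving part in both structures is the bond between a carbonyl carbon and an amide nitrogen, and the turn about that bond carries the hydrogen and the aromatic ring of the nitrogen past the carbonyl oxygen. In `c1cc([OH:6])cc(C(=O)[NH:1]c2[c:8](cccc2F)[NH:3][C:10](=[O:4])[c:2]2cc(cc[cH:9]2)[OH:5])c1`, molecule A, that bond is C10-N3; in `c1cc(ccc1)-c1c(C)c(C(OCC)=O)[c:11](s1)[NH:15][C:14]([C:16](OCC)=[O:13])=[O:12]`, molecule B, it is C14-N15. Each shows a rotation around the bond from carbon to nitrogen of an N-aryl amide. Both drawings place the same arrangement at the axis: a carbonyl oxygen, O4 or O12, on the carbon, and on the nitrogen a hydrogen, H3 or H15, beside a ring carbon, C8 or C11. Both energies and geometries stem from a neural network potential named OrbMol v2. The differences lie in what the axis atoms carry. C10 bears a benzene ring through C2, and that ring holds a hydroxy group ending in H5. C14 bears C16 instead, the carbonyl carbon of an ethyl ester, with O13 as its doubly bonded oxygen. On the nitrogen side, C8 belongs to a benzene ring that also holds fluorine and, on the adjacent carbon, another amide group; the nitrogen of that group carries H1, and its carbonyl leads to a phenol ring holding O6. C11 belongs to a thiophene ring, next to the sulfur, and that ring also holds an ethyl ester, a methyl group and a phenyl group.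

The path of molecule A is read from the atoms around the axis. The side of O4 of molecule A is held by C8 at the start and by H3 at the end. The dihedral angle O4-C10-N3-H3 of molecule A is about -165° at the start, 64° at the saddle and about 5° at the end. At the start the torsion O4-C10-N3-C8 of molecule A is about -5°, at the transition state -56°, at the end about -160°. C10-N3 of molecule A goes from 1.36 Å at the start to 1.45 Å in the transition structure and to 1.37 Å at the end. The angle sum at N3 of molecule A reads about 330° in the transition structure, against 358° at the start and 358° at the end. At the transition state both groups on N3 of molecule A lean toward O4, one on each face of the carbonyl plane. C10-C2 of molecule A reads 1.48 Å at the transition state, against 1.50 Å at the start and 1.50 Å at the end. At the transition state the twist about C10-C2 (zero when flat) of molecule A comes to about 0°; it is about 25° at the start and about 40° at the end. Contacts between the outer groups belong to the motion as well. H1···O4 of molecule A goes from 1.9 Å at the start to 2.1 Å at the saddle and to 3.4 Å at the end. The distance H5···O6 of molecule A goes from 7.3 Å at the start to 8.5 Å in the transition structure and to 2.0 Å at the end.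

The same reading applies to molecule B, where the ester carbonyl stands directly beside the axis. C11 and H15 of molecule B trade places: C11 is on the side of O12 at the start, H15 at the end. C14-N15 of molecule B is 1.35 Å at the start, 1.43 Å at the saddle and 1.37 Å at the end. At the start H15···O13 of molecule B is 2.2 Å, at the saddle point 2.7 Å, at the end 3.9 Å. A turn about C16-C14 of molecule B comes with the motion, and the group joined through N15-C11 of molecule B turns as well.

The energy profiles come next. The zero is the starting minimum, with gas-phase electronic energy. The paths require a climb of 15.3 kcal/mol to the saddle point for molecule A and a climb of 21.0 kcal/mol to the saddle point for molecule B. Each barrier comes from one starting conformer only. The profile also contains 14.2 kcal/mol for the reverse step of molecule A. Counted from the start, the final form of molecule A is 1.1 kcal/mol higher. OrbMol v2 approximates ωB97M-V/def2-TZVPD. The second minimum of molecule B sits 8.9 kcal/mol above the first. Each molecule has a single located saddle point here, and more may exist. Set side by side, the climbs compare as follows. Molecule A passes over a barrier 5.7 kcal/mol lower than that of molecule B. The axis lies between a benzene ring and a fluorobenzene ring in molecule A, and between an ester carbonyl and a thiophene ring in molecule B. These are different molecules, so a gap in barrier need not come from the axis alone.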